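`C[C:6](=[O:9])[NH:2][CH2:4][CH3:3]`

What does a methyl group on C6, put in place of a hydrogen, do to the step in which an N-ethyl amide gives up ethene?

The two reactants are `CCNC(C)=O`, the methyl member, and `CCNC=O`, the hydrogen member. With labels, the methyl member reads `C[C:6](=[O:9])[NH:2][CH2:4][CH3:3]>>[CH2:3]=[CH2:4].[H]/[N:2]=[C:6](\C)[OH:9]`. H3 leaves C3 and goes to O9: C3-H3 breaks and O9-H3 forms. C4-N2 breaks as well, and ethene, `C=C`, departs. What remains is `[H]/N=C(\C)O` in one case and `[H]/N=C/O` in the other. The reacting atoms form a ring of six atoms at the transition state.

Where does the varied group sit? C6 is a member of that ring. It keeps all its neighbours, while N2 on one side gives up its bond to C4 and O9 on the other side takes up H3. The changed group therefore stands next to two atoms that gain or give up a bond.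

How high is the barrier in each case? On the convention, energies are given in electronic energy at ωB97M-V/def2-TZVP//B3LYP-D3(BJ)/def2-SVP in the gas phase, unless something else is named, and a barrier is counted from the minimum at the reactant end of the path. The calculation finds that from the hydrogen member to the methyl member the barrier in electronic energy above the minimum at the reactant end of the path at ωB97M-V/def2-TZVP//B3LYP-D3(BJ)/def2-SVP in the gas phase goes down by 1.2 kcal/mol, from 64.2 kcal/mol to 63.0 kcal/mol.

Does the geometry's own level tell it in the same way? There the hydrogen member has a barrier for the hydrogen member of 61.9 kcal/mol in electronic energy above the minimum at the reactant end of the path at B3LYP-D3(BJ)/def2-SVP in the gas phase. The methyl member has a barrier for the methyl member of 60.4 kcal/mol in electronic energy above the minimum at the reactant end of the path at B3LYP-D3(BJ)/def2-SVP in the gas phase.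

How far has each bond come at the saddle point? For what comes next, the bond orders are of Wiberg's kind, in the IAO basis and the charges are IAO charges, at B3LYP-D3(BJ)/def2-SVP. O9 is bonded to C6, and the transfer of H3 is the thing to ask about. In the computed structures, at the transition state of the methyl member, C3-H3 and O9-H3 are about equally far along. Likewise, at the transition state of the hydrogen member, C3-H3 and O9-H3 are about equally far along.

What of C4-N2, on the other side of C6, and of the charges on the reacting atoms? Set side by side, the two members are about the same in the share of its change in bond order that O9-H3 has made, the share of its change in bond order that C3-H3 has made, the share of its change in bond order that C4-N2 has made, the charge on H3, the charge on C3, the charge on C4, the charge on N2 and the charge on O9, all at the transition state.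

Where along the path does the saddle point lie? By the calculation, the transition state is late in both members.

Where does the step end? For the products, the reaction energy in electronic energy between the minima at the two ends of the path at ωB97M-V/def2-TZVP//B3LYP-D3(BJ)/def2-SVP in the gas phase for the hydrogen member, 30.6 kcal/mol, and that for the methyl member, 30.4 kcal/mol, are about the same.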